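What happens at the reacting atoms of the step `[OH+]=C([C:9](Cl)=[CH2:2])/[CH:4]=[CH:7]/c1ccccc1>>OC1=[CH:4][C@@H:7](c2ccccc2)[CH2:2][C+:9]1Cl`, and how high is its barrier?

In the reactant, C9 carries a chlorine atom and is joined to a central carbon, whose oxygen bears a proton and the formal positive charge. C2 is the methylene end of the double bond to C9. On the other side of the central carbon stands C4, which carries one hydrogen and is double-bonded to C7. C7 carries one hydrogen and the phenyl group. The open chain therefore runs through five carbons, C2, C9, the central carbon, C4 and C7, with a carbon-carbon double bond on each side of the central carbon. The phenyl group holds the one ring of the reactant.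

The step drawn here, read from left to right, is a Nazarov cyclisation.

The two ends of the chain, C2 and C7, are the atoms that meet. C2-C7 forms, and this is the one new bond of the step. C2-C9 drops to a single bond. C4-C7 drops to a single bond as well. No bond breaks as drawn, and the chlorine atom, the phenyl group and the oxygen all stay on their carbons. One formal positive charge stands on each side of the arrow.

The product holds a new five-membered ring made of carbon atoms alone. In it, C7 is a stereocentre, drawn with one definite configuration, and C2 is a ring methylene. C9 bears the chlorine atom and the formal positive charge. The oxygen is a hydroxyl group on the central carbon, which has a double bond to C4.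

On geometries from B3LYP-D3(BJ)/def2-SVP throughout: electronic energies in the gas phase, with barriers from the reactant at its lowest located minimum.

From B3LYP-D3(BJ)/def2-SVP to ωB97M-V/def2-TZVP this step's barrier goes from 24.7 kcal/mol to 21.2 kcal/mol: by -3.5 kcal/mol.

The 73 steps of its class computed alike show -1.3 kcal/mol in the median for that change, eight of ten between -3.7 kcal/mol and +0.2 kcal/mol: this step lies inside that span.

For a next step of this class computed alike: add the class's median to the barrier at B3LYP-D3(BJ)/def2-SVP and allow for 2.4 kcal/mol: in eight of ten or more of these steps the sum lay that near the barrier at ωB97M-V/def2-TZVP.

On this step itself 24.7 kcal/mol with the median added gives 23.4 kcal/mol, 2.2 kcal/mol from the 21.2 kcal/mol at ωB97M-V/def2-TZVP: within that allowance; taken as it is, the barrier at B3LYP-D3(BJ)/def2-SVP misses that at ωB97M-V/def2-TZVP by 3.5 kcal/mol; this step is one of the 73 steps counted.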